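If one saddle point can be quoted with several barriers, which number is the barrier?

Start with the drawing: `COCC[CH2:3][C:4](=O)[N-:1][O:2][C:6](C)=O>>COCC[CH2:3][N:1]=[C:4]=O.C[C:6](=O)[O-:2]`. N1 carries the negative charge and has two neighbours in the anion: the carbonyl carbon C4 and O2. O2 bears an acetyl group through C6, and C4 bears the methylene carbon C3, the start of a chain that ends in a methoxy group. Across the arrow, C3-N1 forms, C3-C4 breaks and N1-O2 breaks. C4-N1 rises to a double bond. The step drawn here, read from left to right, is a Lossen rearrangement of an O-acyl hydroxamate anion to an isocyanate and a carboxylate ion.

So what is open? How high does the saddle point stand above the anion? How far does that height move with the kind of energy, with the level of theory and with the medium?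

We need a convention for the answer. Unless the sentence names something else, read every energy as electronic energy at ωB97M-V/def2-TZVP on geometries from B3LYP-D3(BJ)/ma-def2-SVP (with p functions on hydrogen) in a conductor-like polarizable continuum model of water and every barrier as measured from the reactant at its lowest located minimum; the geometries were optimised in that medium too. On that footing, the calculation gives this step a barrier that comes to 32.9 kcal/mol in electronic energy above the reactant at its lowest located minimum at ωB97M-V/def2-TZVP//B3LYP-D3(BJ)/ma-def2-SVP (with p functions on hydrogen) in a conductor-like polarizable continuum model of water.

Now take the kinds of energy in turn, starting from that bare electronic energy. Zero-point energy comes in next, with a barrier that comes to 30.0 kcal/mol in electronic energy with zero-point energy above the reactant at its lowest located minimum at ωB97M-V/def2-TZVP//B3LYP-D3(BJ)/ma-def2-SVP (with p functions on hydrogen) in a conductor-like polarizable continuum model of water. The next quantity is the heat taken up at constant pressure in passing from the reactant to the saddle point. Here the step has a barrier that comes to 30.7 kcal/mol in enthalpy above the reactant at its lowest located minimum at ωB97M-V/def2-TZVP//B3LYP-D3(BJ)/ma-def2-SVP (with p functions on hydrogen) in a conductor-like polarizable continuum model of water. With free energy, the calculation arrives at a barrier that comes to 28.5 kcal/mol in free energy (harmonic, 1 atm) above the reactant at its lowest located minimum at ωB97M-V/def2-TZVP//B3LYP-D3(BJ)/ma-def2-SVP (with p functions on hydrogen) in a conductor-like polarizable continuum model of water. Another treatment of the low modes yields a barrier that comes to 29.1 kcal/mol in free energy (low modes after Grimme, 1 atm) above the reactant at its lowest located minimum at ωB97M-V/def2-TZVP//B3LYP-D3(BJ)/ma-def2-SVP (with p functions on hydrogen) in a conductor-like polarizable continuum model of water. Turning to the standard state, the harmonic treatment yields a barrier that comes to 28.5 kcal/mol in free energy (harmonic, 1 M) above the reactant at its lowest located minimum at ωB97M-V/def2-TZVP//B3LYP-D3(BJ)/ma-def2-SVP (with p functions on hydrogen) in a conductor-like polarizable continuum model of water.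

What happens when the structures stay and the method changes? Level after level on the same structures (the saddle point and the minima on both sides, from B3LYP-D3(BJ)/ma-def2-SVP (with p functions on hydrogen)), the barrier in electronic energy above the reactant at its lowest located minimum in a conductor-like polarizable continuum model of water reads 29.6 kcal/mol at B3LYP-D3(BJ)/ma-def2-SVP (with p functions on hydrogen), 26.7 kcal/mol at B3LYP-D3(BJ)/def2-TZVP, 33.9 kcal/mol at M06-2X/def2-TZVP, 31.5 kcal/mol at PBE0-D3(BJ)/def2-TZVP and 32.9 kcal/mol at ωB97M-V/def2-TZVP.

Last comes the medium, on the level that produced the geometries. There, the barrier, counted from the reactant at its lowest located minimum, falls by 2.2 kcal/mol on the way from the gas phase into a conductor-like polarizable continuum model of water, at B3LYP-D3(BJ)/ma-def2-SVP (with p functions on hydrogen), both on the geometries optimised in a conductor-like polarizable continuum model of water, in electronic energy.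

And where does the step lead? The path has a -30.1 kcal/mol reaction energy in electronic energy between the minima at the two ends of the path at ωB97M-V/def2-TZVP//B3LYP-D3(BJ)/ma-def2-SVP (with p functions on hydrogen) in a conductor-like polarizable continuum model of water.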